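The problem as it is set concerns the single step `CN(C[NH2:4])[C:1](=O)[C:2](C)=O>>CN(C[NH:4][C:2](C)=O)[CH:1]=O`, in which one molecule rearranges to one molecule. How high is the barrier, and where between the two sides does the transition state stand? The convention of the answer is this: unless something else is named, an energy here is an electronic energy at B3LYP-D3/TZVP in the gas phase, and a barrier is counted from the reactant as the data set optimised it on its own. The energies are the RGD1 data set's own, at B3LYP-D3/TZVP; the set assigned the saddle point to this reaction with a trained classifier and reports no path followed from it at a DFT level; bond orders and charges are ours, at B3LYP-D3(BJ)/def2-SVP on the data set's geometries.

The solution begins with the drawn structures. In the reactant `C[C:2](=O)[C:1](=O)N(C)C[NH2:4]`, C1 is the carbonyl carbon of an amide and C2 the carbonyl carbon of a methyl ketone, and the two are bonded to each other. The amide nitrogen carries a methyl group and a methylene group, and that methylene group carries N4, a primary amine nitrogen that bears H4. In the product `C[C:2](=O)[NH:4]CN(C)[CH:1]=O`, the acetyl carbon C2 sits on N4 and the former H4 sits on C1. Four bonds change between the two pictures. N4-C2 forms and C1-H4 forms. C2-C1 breaks and N4-H4 breaks. The reacting atoms N4, C2, C1 and H4 make up a ring of four atoms at the transition state.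

What would one anticipate from this alone? The forecaster reasoned that a ring of four atoms forces the hydrogen transfer through a sharply bent angle. It reasoned that a hydrogen handed to carbon should gain few of the benefits of proton-like character. The forecaster thought that the bond between the two carbonyl carbons must be largely broken while the new bond from nitrogen to carbon is only partly made. The carbonyl oxygens were expected to take up charge, but the forecaster judged that this would not remove the geometric penalty. The forecaster expected the product to be the more stable side, so it expected a saddle point at which the new bond from nitrogen would be fairly long and the bond from nitrogen to hydrogen moderately stretched.

The energies come next. For the climb the calculation gives a barrier of 75.9 kcal/mol in electronic energy at B3LYP-D3/TZVP in the gas phase (above the reactant as the data set optimised it on its own). On the barrier: the blind forecast of 48.0 kcal/mol for the barrier in electronic energy at B3LYP-D3/TZVP in the gas phase (above the reactant as the data set optimised it on its own) lies 27.9 kcal/mol under the calculated value. Between the two sides the calculation gives a reaction energy of -16.8 kcal/mol in electronic energy at B3LYP-D3/TZVP in the gas phase (between the molecules of the two sides, each as the data set optimised it on its own). For the back reaction the calculation gives a 92.7 kcal/mol reverse barrier in electronic energy at B3LYP-D3/TZVP in the gas phase (above the product as the data set optimised it on its own).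

The geometry of the four-membered ring is the next question. At the saddle point the calculation gives lengths of 1.90 Å for C1-H4 and 1.57 Å for N4-C2 and 1.07 Å for N4-H4 and 2.75 Å for C2-C1 at the transition state. On the bond from nitrogen to the acetyl carbon: the forecast of 1.85 Å for N4-C2 is 0.28 Å longer than the calculated value. On the bond from nitrogen to hydrogen: the forecast of 1.30 Å for N4-H4 is 0.23 Å longer than the calculated value.

How far has each bond changed in that one picture? A word on the quantities used: the bond orders are of Wiberg's kind, in the IAO basis and the charges are IAO charges, at B3LYP-D3(BJ)/def2-SVP on the data set's geometries. For the two bonds between heavy atoms, C2-C1 stands at 89% of its change in bond order at the transition state, and N4-C2 stands at 66% of its change in bond order. For the two bonds to hydrogen, N4-H4 stands at 24% of its change in bond order, and C1-H4 stands at 16% of its change in bond order. The two carbon atoms of the breaking bond carry, by the calculation, 0.45 e on C2 and -0.05 e on C1. What the shares show is a comparison within a single structure and says nothing on what happens between the pictures. Over the whole ring, on average the four forming and breaking bonds stand at 49% of their change in bond order. On the position of the saddle point between the two sides: the transition state is central.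

Answer: a barrier of 75.9 kcal/mol in electronic energy at B3LYP-D3/TZVP in the gas phase (above the reactant as the data set optimised it on its own); a central transition state.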